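How far can the median of a class stand in for one of its members? You can only answer that by taking one member, looking at it closely, and then setting the two numbers side by side. Let us do that with a small hydrazine-type chain.

Start with the drawing. The reactant is `CN(N)[NH:5]/[CH:7]=[C:3](\C)N`. Follow the chain with your finger: a nitrogen carrying a methyl group and an amino group is bonded to N5, N5 carries one hydrogen and is bonded to C7, and C7 is doubly bonded to C3. C3 in turn holds a methyl group and an amino group. Now look at the product, `CN(N)[N@@H+:5]1[CH-:7][C@:3]1(C)N`. What is new? N5-C3 forms. N5 was already joined to C7, and C7 to C3, so a ring of three atoms closes. What happens to the double bond? C3-C7 drops to a single bond. Read the formal charges as well: in the product N5 is drawn with four bonds and a positive charge, and C7 is drawn with a negative charge. The whole change takes place inside one molecule, and at the saddle point the reacting atoms form a ring of three atoms.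

Now you need an energy, and with it a convention: the level is ωB97M-V/def2-TZVP//B3LYP-D3(BJ)/def2-SVP in the gas phase and the energies are given in electronic energy, unless something else is named; a barrier is counted from the minimum at the reactant end of the path. How high is the climb for this molecule? The calculation finds a 54.6 kcal/mol barrier in electronic energy above the minimum at the reactant end of the path at ωB97M-V/def2-TZVP//B3LYP-D3(BJ)/def2-SVP in the gas phase. And where does the path end? The ring-closed product lies at a reaction energy of 52.7 kcal/mol in electronic energy between the minima at the two ends of the path at ωB97M-V/def2-TZVP//B3LYP-D3(BJ)/def2-SVP in the gas phase. On the position of the saddle point along the path, the transition state is late.

With the case in hand, turn to its relatives. What do the members share?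

What makes these reactions one class: N5-C3 forms, and C3-C7 changes its bond order; one reactant molecule; the RGD1 data set, computed anew at B3LYP-D3(BJ)/def2-SVP. Nothing else is shared by rule. The numbers of the class are counted over 33 of the reactions of this class from the RGD1 data set that we have computed anew, drawn by lot, each with a path of our own that joins its two ends.

What does that collection offer you as an anchor? It has a median barrier of the class of 62.9 kcal/mol in electronic energy above the minimum at the reactant end of the path. How wide is the spread around it? At one end stands a 10th-percentile barrier of the class of 50.2 kcal/mol, and at the other a 90th-percentile barrier of the class of 87.7 kcal/mol. For the other end of the path the collection has a median reaction energy of the class of 52.7 kcal/mol in electronic energy.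

Now play the game honestly: take our molecule out of the collection and ask the rest what its barrier is. The outcome is that the class card's estimate of 64.0 kcal/mol for the barrier in electronic energy above the minimum at the reactant end of the path at ωB97M-V/def2-TZVP//B3LYP-D3(BJ)/def2-SVP in the gas phase, made without this reaction, came out 9.4 kcal/mol too high. Is there a yardstick to hold that miss against? Repeating the same game through the collection yields a mean absolute error of 12.5 kcal/mol for the card's own estimate of the barrier in electronic energy (the median of the other members), each member left out in turn.

Energies are one thing you can borrow from relatives; geometry is another. How long is the new bond at the saddle points of the collection? The range runs between a 10th-percentile N5-C3 length of 1.74 Å at the transition states of the class and a 90th-percentile N5-C3 length of 1.94 Å. Asked about our molecule, the class card's estimate of 1.85 Å for N5-C3 at the transition state, made without this reaction, came out 0.12 Å too long. The optimised saddle point of this reaction itself has an N5-C3 distance of 1.73 Å at the transition state.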